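`COc1cccc([C:8](=[O:1])[CH:10]=[C:6]=[O:4])c1.CO[C:3]#[CH:2]>>COc1cccc(-[c:8]2[o:1][c:3](OC)[cH:2][c:6](=[O:4])[cH:10]2)c1`

`Fc1c(F)c(F)c([C:8]([CH:10]=[C:6]=[O:4])=[O:1])c(F)c1F.CO[C:3]#[CH:2]>>CO[c:3]1[o:1][c:8](-c2c(F)c(F)c(F)c(F)c2F)[cH:10][c:6](=[O:4])[cH:2]1`

The pair shown is made of two reactions of a single class: each time, from left to right as drawn, a [4+2] cycloaddition of an alpha-oxoketene with an alkyne to a 4H-pyran-4-one.

Same in the 3-methoxyphenyl member and the pentafluorophenyl member: the alkyne and the chain it meets. The alkyne has the triple bond C3-C2, with a methoxy group on C3 and a hydrogen on C2. The chain runs O1, C8, C10, C6, O4: a ketone carbonyl O1-C8, a single bond C8-C10, then the ketene unit with its double bonds C10-C6 and C6-O4. Those two molecules make up the left-hand side.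

The right-hand side is one molecule, a six-membered ring containing one oxygen. Ring atoms in order: O1, C3, C2, C6, C10, C8, and back to O1. O4 is the carbonyl oxygen on C6, outside the ring.

New on the right: O1-C3 and C6-C2, the two bonds that close the ring. Every pair of atoms bonded on the left is still bonded on the right; what is gone is multiple bonding. O1-C8 drops to a single bond, and so does C10-C6. C3-C2, triple on the left, is a double bond on the right. C8-C10 rises to a double bond.

The one changed group is the aryl ring on C8: 3-methoxyphenyl in the 3-methoxyphenyl member, pentafluorophenyl in the pentafluorophenyl member. On each side it sits directly on C8, an atom whose bonds change, and C8 is bonded to O1 and C10.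

Two reaction energies within 1.0 kcal/mol of each other are too close to call; otherwise the more negative one is named as the lower; the level B3LYP-D3(BJ)/def2-SVP and the gas phase are common to the four reaction energies; reactants and products keep the structures optimised at B3LYP-D3(BJ)/def2-SVP, where their harmonic frequencies are computed as well; right-hand side less left-hand side, taken between the separate, relaxed molecules of the two sides: that is either member's reaction energy; in the zero-point-corrected energy each molecule's electronic energy is raised by the zero-point energy of its harmonic vibrations.

In electronic energy the reaction energy of the 3-methoxyphenyl member is -73.8 kcal/mol and that of the pentafluorophenyl member -75.9 kcal/mol, so that the pentafluorophenyl member lies 2.1 kcal/mol lower.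

Taken in the zero-point-corrected energy, the reaction energy is -68.5 kcal/mol in the 3-methoxyphenyl member's case and -70.3 kcal/mol in the pentafluorophenyl member's; the two differ by 1.8 kcal/mol, with the pentafluorophenyl member the lower.

On paper, the pentafluorophenyl member's reaction forwards and the 3-methoxyphenyl member's backwards add up to an exchange, whose energy is the pentafluorophenyl member's reaction energy less the 3-methoxyphenyl member's.

The shifts from electronic energy to the zero-point-corrected energy are +5.3 kcal/mol (the 3-methoxyphenyl member) and +5.6 kcal/mol (the pentafluorophenyl member); that takes the difference from -2.1 kcal/mol to -1.8 kcal/mol: a change of 0.3 kcal/mol.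

From 231 reactions of this class 335 pairs were formed and counted: signs aside, the median is 5.6 kcal/mol for a reaction energy's shift and 0.1 kcal/mol for a difference's change, and 0.3 kcal/mol bounds the change in eight pairs out of ten; a lower member is named in electronic energy in 218 pairs; in the zero-point-corrected energy that member stays lower in 215, gives way in none, and the call is too close in 3; this pair is one of the pairs counted for the class.

If a further pair from the class is to be judged, carry the difference in electronic energy over unchanged; eight times out of ten the difference in the zero-point-corrected energy lies within 0.3 kcal/mol of that; the lower member stays the lower in 215 of 218 pairs that can be ranked; single reaction energies are shifted at least twice as much, 5.6 kcal/mol against 0.1 kcal/mol in the median; the 0.3 kcal/mol reflects how the differences scatter, not how accurate the harmonic treatment is.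

Held against that rule, this pair's difference changes by 0.3 kcal/mol, within the rule's 0.3 kcal/mol; in electronic energy as in the zero-point-corrected energy, the lower reaction energy belongs to the pentafluorophenyl member.

How often such an estimate holds was counted on some computed cases of the class; for further cases it may hold less often.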